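A fused enone and ring ether, carrying two alcohol groups, stay unchanged on both sides of the step, and the answer begins from the drawing:

`[CoH:1]<-1(<-[CH2:5]=[CH:3]1C[C@H]1C(=O)C=C2[C@](C1)(C[C@H](C(O)(C)C)O2)O)(<-[C-]#[O+])(<-[P:4](C)(C)C)<-[C-]#[O+]>>[Co:1](<-[P:4](C)(C)C)([C@@H:3]([CH3:5])C[C@@H]1C[C@@]2(O)C(O[C@H](C2)C(C)(C)O)=CC1=O)(<-[C-]#[O+])<-[C-]#[O+]`

Arrows in the drawing mark ligand atoms that lend electrons to the metal, and neighbouring carbons with arrows are held side-on as one unit. The ligands on Co1 at the start include trimethylphosphine and two carbon monoxide ligands. Which carbon takes the hydrogen, and which stays on cobalt? As drawn, the step is an insertion of an alkene into a cobalt-hydrogen bond that gives the branched alkyl. C5-H1 forms while Co1-H1 and Co1-C5 turn into an agostic contact. At the end H1 and C5 are held by Co1 in an agostic contact, which the drawing omits. Both energies and geometries were obtained with the neural network potential OrbMol v2; OrbMol v2 aims to copy ωB97M-V/def2-TZVPD, and a small network trained at that level on similar steps corrected both geometries and energies. All three points were treated with paired spins, as a singlet.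

The forecaster was given the drawing, the kind of step, the method and a note on the starting form, but no number. The forecaster read the metal as a saturated centre and judged that the alkene had to turn about the metal axis, at a cost in back-donation that the donating phosphine made dearer. It reasoned that H1 also had to bend away from the phosphine toward C5. It expected H1 to reach the unsubstituted end of the alkene while C3 stayed on cobalt, and it judged the crowding beside the phosphine minor, with the distant ring system acting mostly as a spectator. It reasoned that hydride migration on cobalt runs easily, and it allowed a moderate barrier that included the turning penalty. It weighed the lost alkene hold and the strong cobalt-hydrogen bond against the new carbon-hydrogen bond, and it judged the step a little uphill, with the unsaturated alkyl partly rescued by a hydrogen contact from the new methyl group. It pictured a compact saddle point, with Co1-H1 stretched only a little and C5-H1 still long.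

The calculation answers with the energies first. Counting starts at the starting form, in gas-phase electronic energy. The insertion has a 9.7 kcal/mol barrier. The barrier is that of a single starting conformer. For the barrier the guess was 13.0 kcal/mol, 3.3 kcal/mol too high. Counted from the start, the final form is 1.6 kcal/mol higher. The guess for the end minus the start, 4.0 kcal/mol, turned out 2.4 kcal/mol too high. The end form faces a return barrier of 8.1 kcal/mol. Zero-point energy is left out of the electronic energies, and a hydrogen moves in this step.

The lengths come next, beginning with the moving hydrogen. C5-H1 is 1.57 Å at the transition state and 1.16 Å after the step. The forecast of 1.70 Å for C5-H1 at the transition state was 0.13 Å too long. Co1-H1 goes from 1.47 Å through 1.50 Å at the transition state to 1.76 Å. For Co1-H1 in the transition structure the forecast came to 1.54 Å, 0.04 Å too long. Co1-C5 is 2.08 Å before the step, 2.09 Å in the transition structure and 2.21 Å after the step. At the saddle point C3-C5 measures 1.42 Å; it is 1.39 Å before the step and 1.50 Å after the step. At the saddle point Co1-C3 is 2.06 Å, after the step 1.96 Å. The angle C3-Co1-H1 measures 83° in the transition state, and the angle Co1-H1-C5 measures 86° in the transition structure. Before the step Co1-P4 is 2.21 Å, at the transition state 2.19 Å, after the step 2.20 Å. The alkene starts turned across the bond from Co1 to H1 and has not fully lined up at the transition state. On Co1, P4 starts opposite H1, and at the end it stands beside H1. One arrangement of the ligands was computed, and no other reactive group of the molecule was tried. The drawing fixed which carbon ends on cobalt, and the calculation did not choose it.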